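Student: When people quote "the barrier" of this step, which number do they mean, and from where is it counted?

Tutor: In `FC(F)(F)[C:9](=[CH2:4])[N-:6][N+:8]#[C:5]c1ccc(Cl)cc1>>FC(F)(F)[C:9]1=[N:6][N:8]=[C:5](c2ccc(Cl)cc2)[CH2:4]1`, the one bond to be made is C5-C4, and no bond is drawn as broken outright. Around it the drawing rearranges: C9-C4 drops to a single bond, N6-C9 rises to a double bond, and C5-N8 goes from a triple bond to a double bond. Now look at the reactant. The methylene carbon C4 is joined to C9, which also carries the trifluoromethyl group, and C5 carries the chlorophenyl ring. C4 and C5 stand at the two ends of the open chain, so a ring closes. The ring of the product holds five atoms. As drawn, from left to right, this step is a 1,5-electrocyclisation of an N-vinyl nitrile imine.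

You are asking about one saddle point, and several correct numbers can belong to it. So let us put the open matters as questions. How high is the barrier? From which starting point is it counted? How far does it move with the level of theory, and how far with the medium?

We begin with the convention for the energies. The level is ωB97M-V/def2-TZVP//B3LYP-D3(BJ)/def2-SVP in the gas phase, the energies are given in electronic energy and a barrier is counted from the reactant at its lowest located minimum, unless something else is named. For the ring closure, the calculation gives a 14.5 kcal/mol barrier in electronic energy above the reactant at its lowest located minimum at ωB97M-V/def2-TZVP//B3LYP-D3(BJ)/def2-SVP in the gas phase.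

Is that the only place to start counting from? The path has a minimum at its reactant end, and that minimum is a starting point of its own. Counted from there, the step has a 15.2 kcal/mol barrier in electronic energy above the minimum at the reactant end of the path at ωB97M-V/def2-TZVP//B3LYP-D3(BJ)/def2-SVP in the gas phase.

Our next question is the level of theory. Keeping the structures of the saddle point and of the minima on both sides as B3LYP-D3(BJ)/def2-SVP gave them, the barrier in electronic energy above the reactant at its lowest located minimum in the gas phase is 19.2 kcal/mol at B3LYP-D3(BJ)/def2-SVP, 18.9 kcal/mol at PBE0-D3(BJ)/def2-SVP, 15.8 kcal/mol at ωB97X-D/6-311+G(d,p), 18.0 kcal/mol at ωB97X-D/def2-SVP and 14.5 kcal/mol at ωB97M-V/def2-TZVP. Each of those values can now be read against the level that produced the geometries, one at a time. To start, with B3LYP-D3(BJ)/def2-SVP as the reference, PBE0-D3(BJ)/def2-SVP//B3LYP-D3(BJ)/def2-SVP moves the barrier, counted from the reactant at its lowest located minimum, by no more than 0.3 kcal/mol, in electronic energy in the gas phase: the two values count as about the same. Next, with B3LYP-D3(BJ)/def2-SVP as the reference, ωB97X-D/def2-SVP//B3LYP-D3(BJ)/def2-SVP gives a barrier, counted from the reactant at its lowest located minimum, that is 1.2 kcal/mol lower, in electronic energy in the gas phase. Then, with B3LYP-D3(BJ)/def2-SVP as the reference, ωB97X-D/6-311+G(d,p)//B3LYP-D3(BJ)/def2-SVP gives a barrier, counted from the reactant at its lowest located minimum, that is 3.4 kcal/mol lower, in electronic energy in the gas phase.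

What remains is the medium. Two solvents come into the calculation, each in two continuum models. For the first solvent, the barrier, counted from the reactant at its lowest located minimum, falls by 1.7 kcal/mol on the way from the gas phase into a conductor-like polarizable continuum model of acetonitrile, at B3LYP-D3(BJ)/def2-SVP, in electronic energy. With its second model, the barrier, counted from the reactant at its lowest located minimum, falls by 1.4 kcal/mol on the way from the gas phase into the SMD (solvation model based on density) continuum model of acetonitrile, at B3LYP-D3(BJ)/def2-SVP, in electronic energy. For the other solvent, the barrier, counted from the reactant at its lowest located minimum, moves by 0.9 kcal/mol on the way from the gas phase into a conductor-like polarizable continuum model of toluene, at B3LYP-D3(BJ)/def2-SVP, in electronic energy: the two values count as about the same. With its second model, the barrier, counted from the reactant at its lowest located minimum, moves by 0.2 kcal/mol on the way from the gas phase into the SMD (solvation model based on density) continuum model of toluene, at B3LYP-D3(BJ)/def2-SVP, in electronic energy: the two values count as about the same.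

Where does the step lead?

The step has a -37.0 kcal/mol reaction energy in electronic energy between the minima at the two ends of the path at B3LYP-D3(BJ)/def2-SVP in the gas phase. It shows a -48.0 kcal/mol reaction energy in electronic energy between the minima at the two ends of the path at ωB97M-V/def2-TZVP//B3LYP-D3(BJ)/def2-SVP in the gas phase.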